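The question is which bonds change in the step `CCOC(=O)C(C)(C)[CH:3]=[O+:4][BH3-:9]>>CCOC(=O)C(C)(C)[CH2:3][O:4][BH2:9]`, and what barrier that step carries. The reacting carbon C3 bears one hydrogen and a double bond to O4, and its remaining neighbour is a carbon with two methyl groups and an ethyl ester group. O4 is joined to B9 and carries a formal positive charge, while B9 has four neighbours, O4 and three hydrogens, one of them H9, and carries a formal negative charge. The step drawn here, read from left to right, is a hydride shift from boron to carbon in the Lewis adduct of a borane and a carbonyl compound. In the drawn change, B9-H9 breaks, H9-C3 forms, and C3-O4 drops to a single bond. The product is a neutral alkoxyborane with both formal charges gone. C3 now bears two hydrogens and is a methylene carbon between O4 and the carbon with the two methyl groups. O4 has two single bonds, one to C3 and one to B9. B9 carries two hydrogens and has three neighbours. A solvent model enters by single points alone, on the geometries optimised in the gas phase; the level is B3LYP-D3(BJ)/def2-SVP throughout, and the kind of energy is electronic; every barrier is taken from the reactant at its lowest located minimum. This step's barrier is 15.7 kcal/mol in the gas phase and 18.9 kcal/mol in a conductor-like polarizable continuum model of acetonitrile; the shift with the change of medium is +3.2 kcal/mol. Among the steps counted for the class, 257 in all, the shift of the barrier has +2.8 kcal/mol as its median and +2.0 kcal/mol to +3.4 kcal/mol as the span of eight in ten; this step belongs to those counted and lies within that span. If a further step of this class is in question, add 2.8 kcal/mol to its barrier in the gas phase to estimate the one in the conductor-like model of acetonitrile, in most cases within 0.8 kcal/mol, the span's greatest distance from the median; what the margin covers is the shift's spread among the counted steps, not a model's error. This step's barrier by the rule is 15.7 kcal/mol plus 2.8 kcal/mol, which is 18.5 kcal/mol, beside 18.9 kcal/mol computed in the conductor-like model of acetonitrile, and that leaves 0.4 kcal/mol, inside the margin; with nothing added the gap would be 3.2 kcal/mol.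

How often such an estimate holds was counted on some computed cases of the class; for further cases it may hold less often.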